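`CCO[C:4](=[CH2:3])[CH2:7][Se@:6](C)=[O:5]`

Let us start with what we can read off the board. C4 carries the ethoxy group and a double bond to the terminal methylene C3. C7, the other methylene on C4, is bonded to Se6, which carries a methyl group and the oxygen O5. Drawn out, the step is `CCO[C:4](=[CH2:3])[CH2:7][Se@:6](C)=[O:5]>>CCO[C:4]([CH2:3][O:5][Se:6]C)=[CH2:7]`.

The step drawn here, read from left to right, is a [2,3]-sigmatropic rearrangement of an allylic sulfoxide or selenoxide (the Mislow-Evans type).

We can read the changes off the drawing: C3-O5 forms and C7-Se6 breaks. C4-C7 rises to a double bond, C3-C4 drops to a single bond, and Se6-O5 drops to a single bond. At the transition state the reacting atoms form a ring of five atoms.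

From these structures one would expect an easy shift. The forecaster reasoned that a long, polarized selenium-oxygen bond and a weak selenium-carbon bond should ease the climb. The forecaster thought that ethoxy donation into the alkene should assist the oxygen attack on C3, which is probably mistaken, since that donation makes C3 electron-rich and so a poorer target for the nucleophilic oxygen. The forecaster expected a clearly downhill step, with a strong carbon-oxygen bond replacing a weak carbon-selenium bond.

Now we need a scale. The level is ωB97M-V/def2-TZVP//B3LYP-D3(BJ)/def2-SVP in the gas phase and the energies are given in electronic energy, unless something else is named; a barrier is counted from the reactant at its lowest located minimum.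

We begin with the bare electronic energy, where the calculation finds a barrier in electronic energy above the reactant at its lowest located minimum at ωB97M-V/def2-TZVP//B3LYP-D3(BJ)/def2-SVP in the gas phase that comes to 23.3 kcal/mol. The blind forecast of 13.0 kcal/mol for the barrier in electronic energy above the reactant at its lowest located minimum at ωB97M-V/def2-TZVP//B3LYP-D3(BJ)/def2-SVP in the gas phase lies 10.3 kcal/mol under the calculated value.

Zero-point energy is the next term, and with it we have a barrier in electronic energy with zero-point energy above the reactant at its lowest located minimum at ωB97M-V/def2-TZVP//B3LYP-D3(BJ)/def2-SVP in the gas phase that comes to 22.7 kcal/mol. Enthalpy comes next, with a barrier in enthalpy above the reactant at its lowest located minimum at ωB97M-V/def2-TZVP//B3LYP-D3(BJ)/def2-SVP in the gas phase that comes to 22.4 kcal/mol. Moving to free energy, we write a barrier in free energy (harmonic, 1 atm) above the reactant at its lowest located minimum at ωB97M-V/def2-TZVP//B3LYP-D3(BJ)/def2-SVP in the gas phase that comes to 23.3 kcal/mol.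

The treatment of low modes after Grimme places each vibration's entropy between that of a harmonic oscillator and that of a free rotor, closer to the rotor the softer the vibration, while zero-point energy and enthalpy stay harmonic. With that treatment we arrive at a barrier in free energy (low modes after Grimme, 1 atm) above the reactant at its lowest located minimum at ωB97M-V/def2-TZVP//B3LYP-D3(BJ)/def2-SVP in the gas phase that comes to 23.1 kcal/mol.

The standard state is the last thing we vary, and the harmonic treatment now gives a barrier in free energy (harmonic, 1 M) above the reactant at its lowest located minimum at ωB97M-V/def2-TZVP//B3LYP-D3(BJ)/def2-SVP in the gas phase that comes to 23.3 kcal/mol. The low-mode treatment gives a barrier in free energy (low modes after Grimme, 1 M) above the reactant at its lowest located minimum at ωB97M-V/def2-TZVP//B3LYP-D3(BJ)/def2-SVP in the gas phase that comes to 23.1 kcal/mol.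

From where do we count? Everything so far starts from the reactant at its lowest located minimum. The minimum at the reactant end of the path is a starting point of its own, and from there we have a barrier in electronic energy above the minimum at the reactant end of the path at ωB97M-V/def2-TZVP//B3LYP-D3(BJ)/def2-SVP in the gas phase that comes to 22.4 kcal/mol.

Now to where the step leads. The calculation finds a -11.8 kcal/mol reaction energy in electronic energy between the minima at the two ends of the path at ωB97M-V/def2-TZVP//B3LYP-D3(BJ)/def2-SVP in the gas phase. We also have a -15.6 kcal/mol reaction energy in electronic energy between the minima at the two ends of the path at B3LYP-D3(BJ)/def2-SVP in the gas phase. We then write a -14.8 kcal/mol reaction energy in electronic energy between the separate, relaxed molecules of the two sides at ωB97M-V/def2-TZVP//B3LYP-D3(BJ)/def2-SVP in the gas phase. The blind forecast of -19.0 kcal/mol for the reaction energy in electronic energy between the separate, relaxed molecules of the two sides at ωB97M-V/def2-TZVP//B3LYP-D3(BJ)/def2-SVP in the gas phase lies 4.2 kcal/mol under the calculated value.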